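Student: How high is the barrier of this step, and what margin do I keep on a further step of the same class?

Tutor: Begin with what the reacting atoms carry in the drawing: `CS[C:4]([O:6][CH2:2][C:3]([Si](C)(C)C)=[CH2:7])=[S:9]>>CS[C:4](=[O:6])[S:9][CH2:7][C:3]([Si](C)(C)C)=[CH2:2]`. As drawn, from left to right, this step is a concerted [3,3] rearrangement of an O-allylic thiono compound to the S-allylic thiolo compound. On the left, C4 carries a methylthio group, a double bond to S9 and a single bond to O6. O6 links C4 to the methylene carbon C2, and C2 is joined to C3. C3 bears a trimethylsilyl group and a double bond to the terminal methylene carbon C7. Read from one end to the other, S9, C4, O6, C2, C3 and C7 make a chain of six atoms, and its two ends are S9 and C7. S9-C7 forms and O6-C2 breaks. C4-O6 rises to a double bond, and S9-C4 drops to a single bond. Along the carbon skeleton, C2-C3 rises to a double bond, and C3-C7 drops to a single bond. At the saddle point those six atoms form a ring in the boat form. New in the product are a carbonyl group at C4, whose carbon now bears two sulfur atoms, a methylene carbon C7 bound to S9, and a terminal methylene carbon C2. B3LYP-D3(BJ)/def2-SVP for energies, geometries and harmonic frequencies alike, an ideal gas at 298.15 K and 1 atm; in this class one molecule passes through the saddle point, and barriers count from the reactant at its lowest located minimum. To reach a free energy of activation the electronic barrier is corrected for zero-point energy, for thermal enthalpy and, through minus the temperature times its change, for entropy. A correction of -1.0 kcal/mol leads from this step's barrier of 24.8 kcal/mol in electronic energy to 23.8 kcal/mol in free energy. Among 236 steps of this class the correction runs from -1.6 kcal/mol to -0.1 kcal/mol in four cases of five, with -0.9 kcal/mol as its median; the step told here lies inside that range. To estimate a further step of this class, take 0.9 kcal/mol off its electronic barrier and expect to be within 0.8 kcal/mol, as for at least four in five counted steps. 24.8 kcal/mol less 0.9 kcal/mol leaves 23.9 kcal/mol; computed: 23.8 kcal/mol; the gap, 0.1 kcal/mol, lies inside the margin.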